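The groups on the reacting atoms are what I look at in a drawing like `C/[N:3]=[N:6]/[CH2:7][C:2](N)=O>>C[N:3]([N:6]=[CH2:7])[C:2](N)=O`. A class means here the same pattern of bonds that form, break or change their order, between the same elements; its members are steps of two public data sets, computed anew.

The starting material is an open-chain azo compound, with a nitrogen-nitrogen double bond joining N3 and N6. N3 carries a methyl group, and N6 carries the methylene carbon C7. Neither nitrogen bears a hydrogen. C7 has two hydrogens and one further neighbour, the carbonyl carbon C2. That carbon belongs to a primary amide: it holds a doubly bonded oxygen and an amino group, and both stay on it from one side of the arrow to the other. The drawing shows one neutral molecule on each side, with the same atoms, no formal charges and no ring.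

The change is a move of the whole amide unit from carbon to nitrogen. C7-C2 breaks, and C2-N3 forms, so the amide carbon ends up on the methyl-bearing nitrogen, two bonds along the chain from its old position. The azo unit pays for this in its bonding: N6-N3 drops to a single bond, and C7-N6 rises to a double bond. No hydrogen changes its place, and the methyl group, the oxygen and the amino group are spectators. At the saddle point the reacting atoms C2, N3, N6 and C7 form a ring of four atoms.

In the product, C7 is a methylene end doubly bonded to N6, and N3 bears the methyl group, N6 and the amide carbon C2.

Geometries from B3LYP-D3(BJ)/def2-SVP; on them electronic energies in the gas phase, barriers from the minimum at the reactant end of the path. From M06-2X/def2-TZVP to ωB97M-V/def2-TZVP this step's barrier goes from 58.0 kcal/mol to 57.7 kcal/mol: by -0.3 kcal/mol. Of its class 30 steps are computed alike: for them that move has a median of -0.2 kcal/mol, and eight of ten lie between -0.7 kcal/mol and +0.5 kcal/mol: this step lies inside that span. A small median move, -0.2 kcal/mol: what counts on a next step of this class computed alike is the allowance, 0.7 kcal/mol around the barrier at M06-2X/def2-TZVP with the median added: it held in eight of ten or more of these steps. On this step itself 58.0 kcal/mol with the median added gives 57.8 kcal/mol, 0.1 kcal/mol from the 57.7 kcal/mol at ωB97M-V/def2-TZVP: within that allowance; with nothing added the two barriers lie 0.3 kcal/mol apart; this step is itself among the 30 steps counted.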